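Question: which bonds change in the reaction `N#Cc1ccc(/[N:2]=[CH:5]/[CH:3]=[N+:8]=[N-:7])cc1>>N#Cc1ccc(-[n:2]2[cH:5][cH:3][n:8][n:7]2)cc1`, and what barrier does the calculation give for it?

Answer: N2-N7 has to form, N2-C5 and C3-N8 have to drop to single bonds, and C5-C3 has to rise to a double bond. Reactant and product are isomers, so no atom enters or leaves. The reactant holds an open chain of five heavy atoms: N2 carries the para-cyanophenyl group and a double bond to C5, C5 is joined by a single bond to C3, C3 is double-bonded to N8, and N8 is double-bonded to the terminal nitrogen N7. As drawn, N8 bears a formal plus charge and N7 a formal minus charge, which places the diazo group at one end of the chain and the imine at the other. C5 and C3 each carry one hydrogen, and each keeps it. The two ends of the chain are N2 and N7, so joining them closes a ring. The product has a five-membered ring of three nitrogens and two carbons, and the para-cyanophenyl group stays on a ring nitrogen. Written with alternating bonds, that ring has C5-C3 and N8-N7 as double bonds, and N2-C5, C3-N8 and N2-N7 as single bonds. The drawn product bears no formal charges. N2-N7 is the one bond that forms, and none breaks. The cyano group and the aryl ring lie outside these changes. The whole change runs through one saddle point, and the next question is the height of that saddle point.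

Each number in a solvent rests on single points at the gas-phase geometries, in electronic energy at B3LYP-D3(BJ)/def2-SVP, and is set against the gas phase; the barrier is counted from the minimum at the reactant end of the path; up to 0.5 kcal/mol counts as about the same. In the calculation, the ring closure has a barrier of 7.7 kcal/mol in the gas phase. With the conductor-like model, acetonitrile raises the barrier by 1.0 kcal/mol; toluene raises it by 0.6 kcal/mol. With SMD, acetonitrile raises the barrier by 0.2 kcal/mol; toluene lowers it by 0.3 kcal/mol: both count as about the same as in the gas phase. For toluene SMD leaves the barrier 0.9 kcal/mol below the conductor-like model's, the larger of the two gaps between the models. Charges are IAO charges. The labelled atoms are the imine nitrogen N2, the two methine carbons C5 and C3, and the diazo nitrogens N8 and N7; at them N2-N7 forms, N2-C5 and C3-N8 drop to single bonds, C5-C3 rises to a double bond, and N8-N7 becomes a ring bond. Signs aside, the labelled atoms bear 0.24 e less charge at the transition state than at the reactant end of the path. In every 100 steps computed alike whose labelled atoms bear over 0.10 e less charge, signs aside, at the transition state, acetonitrile in the conductor-like model lowers the barrier in 31, raises it in 33 and leaves it about the same in 36: this step belongs to the 33 with the higher barrier; in SMD acetonitrile leaves this step's barrier about the same.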